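Student: How far apart do two calculations put the barrier of this step, and how much do I allow for on a next step of its kind?

Tutor: Start with the groups on and next to the reacting atoms, in the reaction as drawn: `C[C:8]1=[CH:6]C[CH:2]=[CH:7]1.N#C[C:3]#[CH:4]>>C[C:8]1=[CH:7][C@@H:2]2C[C@H:6]1[C:3](C#N)=[CH:4]2`. The step drawn here, read from left to right, is a Diels-Alder reaction with an alkyne as the dienophile.

The molecule on the left is a five-membered carbon ring with a methyl group on C8. The ring holds the double bonds C8-C6 and C2-C7, joined through the single bond C8-C7, and its fifth atom is a methylene carbon that links C2 and C6. So the diene runs C6, C8, C7, C2, with C6 and C2 as its two ends. C6 and C2 each bear one hydrogen, and so does C7. The methyl group sits on an inner carbon of the diene, right beside the end C6, and neither reacting end carries it.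

The dienophile is cyanoacetylene, a carbon chain with the triple bond C3-C4. C3 bears the cyano group and C4 bears a hydrogen.

Two bonds form: C6-C3 joins the diene end beside the methyl group to the cyano-bearing alkyne carbon, and C2-C4 joins the other diene end to the hydrogen-bearing alkyne carbon. In the same step C6-C8 and C7-C2 drop to single bonds, C8-C7 rises to a double bond, and the triple bond C3-C4 becomes a double bond.

The product has a new ring of six carbons, C6, C8, C7, C2, C4 and C3, with the methylene carbon bridging C2 and C6, and each of those two bridgehead atoms now bears four single bonds.

On geometries from B3LYP-D3(BJ)/def2-SVP throughout: electronic energies in the gas phase, with barriers from the separated molecules. At B3LYP-D3(BJ)/def2-SVP this step's barrier is 10.1 kcal/mol, at B3LYP-D3(BJ)/def2-TZVP 12.7 kcal/mol: a move by +2.6 kcal/mol. The class's own record, 78 steps computed alike: a median move of +2.5 kcal/mol, eight of ten from +1.6 kcal/mol to +3.1 kcal/mol: this step lies inside that span. Add the class's median to a barrier at B3LYP-D3(BJ)/def2-SVP: in eight of ten or more of these steps the sum lay within 0.9 kcal/mol of the barrier at B3LYP-D3(BJ)/def2-TZVP; on a next step of the class allow for as much. For this step too the sum came within the allowance: 12.6 kcal/mol, 0.1 kcal/mol from its barrier at B3LYP-D3(BJ)/def2-TZVP.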